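`O=[S@@:2]1[CH2:7][C:3](Br)=[CH:4][CH2:1][O:9]1`

Two bonds, C7-S2 and C1-O9, are the ones to follow in `O=[S@@:2]1[CH2:7][C:3](Br)=[CH:4][CH2:1][O:9]1>>O=[S:2]=[O:9].Br[C:3](=[CH2:7])[CH:4]=[CH2:1]`.

What do these two bonds hold together? The molecule on the left, `O=[S@@:2]1[CH2:7][C:3](Br)=[CH:4][CH2:1][O:9]1`, is a ring of six atoms, and going round it one meets S2, C7, C3, C4, C1 and O9. C7-S2 joins a methylene carbon to the sulfur. C1-O9 joins a second methylene carbon to the ring oxygen, and that oxygen is bonded to S2 as well.

What stands on the right? There are two molecules, sulfur dioxide, `O=[S:2]=[O:9]`, and the diene, `[CH2:1]=[CH:4][C:3](=[CH2:7])Br`. The ring is gone. The carbons C7, C3, C4 and C1 remain joined as one open chain, and S2 departs with O9 and with the oxygen it already carried.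

The step drawn here, read from left to right, is a retro-hetero-Diels-Alder loss of sulfur dioxide from a sultine to a diene.

Which bonds change on the way? C7-S2 breaks, and C1-O9 breaks in the same step. C7-C3 rises to a double bond. C4-C1 rises to a double bond. C3-C4, the double bond of the ring, drops to a single bond. O9-S2 rises to a double bond. No two atoms that were apart in the reactant become bonded.

What do the reacting atoms carry? C3 bears the bromine, and it stands between C7 and C4. The bromine stays on C3 in the diene, on an inner carbon of the chain, next to the end carbon C7. C4 carries one hydrogen, while C7 and C1 carry two hydrogens each. S2 bears a further oxygen outside the ring and is drawn with a defined configuration, which ends with sulfur dioxide. The ring has no other substituent.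

What shape do the reacting atoms take at the saddle point? There they form a ring of six atoms, and the transition state is exo.

How far have C7-S2 and C1-O9 come at that saddle point, and where does this step stand among its like?

Counted from the minimum at the reactant end of the path, the energies are electronic, at B3LYP-D3(BJ)/def2-SVP in the gas phase; how far a bond has come is measured by the share made of its change in Wiberg bond order from end to end of the path. 21.6 kcal/mol is the barrier, +9.8 kcal/mol the reaction energy. The saddle point has C7-S2 at 2.30 Å (bond order 0.41) and C1-O9 at 1.98 Å (bond order 0.39). On the mean the two breaking bonds have come 56% of their way at the saddle point; the 276 steps of its class computed alike show a median of 55%, eight of ten between 53% and 57%: this step lies at the upper edge of that span, within a point of its end. Up to a reaction energy of +7.3 kcal/mol, their median, these steps make up the less uphill half, with saddle points at a median of 54%; the other half at 56%: in this class the bonds have come less far at the saddle points of the less uphill steps; this step is of the more uphill half. Beside two other classes computed alike, from the most downhill on, each with its median reaction energy and the median of how far the bonds have come at its saddle points: 105 steps of the kind a 1,3-dipolar cycloaddition of a carbonyl oxide to an alkene: -52.4 kcal/mol, 21%; 205 steps of the kind a concerted [3,3] rearrangement of an O-allylic thiono compound to the S-allylic thiolo compound: -11.7 kcal/mol, 42%; this step's own class, 276 steps: +7.3 kcal/mol, 55%. Eight of ten or more of the steps of this step's class keep within 2 points of its median; allow for as much on a next step of the class; less far the less uphill that next step is.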